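What did the forecaster have in front of it? This drawing: `CCO[C:9]1=[C:1](C(F)(F)F)[N:2](C)[C:5](=[O:7])[C:6]1=O>>CCO[C:9](/[C:1](C(F)(F)F)=[N:2]/C)=[C:6]=O.[C-:5]#[O+:7]`. As drawn, from left to right, this step is a loss of carbon monoxide from a pyrrole-2,3-dione to an imidoylketene. The five-membered ring holds N2, C5, C6, C9 and C1. C5 bears O7, C6 bears the second carbonyl oxygen, C9 the ethoxy group, C1 the trifluoromethyl group and N2 a methyl group. N2-C5 and C5-C6 break, so C5 leaves with O7 as carbon monoxide. C6 ends as the ketene carbon, N2-C1 and C6-C9 rise to double bonds, C9-C1 drops to a single bond, and C5-O7 rises to a triple bond. All of that can be read off the drawing. Hidden from the forecaster was every number of the calculation: how long, how charged, how high.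

What can be reasoned from the drawing alone? The forecaster reasoned that the nitrogen lone pair would conjugate with C5, so N2-C5 should be the stronger bond and should be only moderately elongated at the transition state. The forecaster judged that C5-C6 would be weak and polarized, and it expected that bond to be stretched further. The forecaster reasoned that a ring shedding a stable small molecule and gaining conjugation should place the transition state near the middle of the path. The forecaster concluded that the step would need real heating, and it settled on one figure for the barrier.

Each of these claims needs its own test, and the first thing to establish is the geometry. For the bond to the ring nitrogen, the calculation has N2-C5 measuring 1.38 Å at the reactant end of the path and N2-C5 measuring 2.21 Å at the transition state. The forecast of 1.75 Å for N2-C5 is 0.46 Å shorter than the calculated value. And the bond between the two carbonyl carbons? The optimised structures have C5-C6 measuring 1.56 Å at the reactant end of the path and C5-C6 measuring 2.35 Å at the transition state. The forecast of 2.05 Å for C5-C6 is 0.30 Å shorter than the calculated value.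

A distance is still a distance, and the bonding itself needs a scale: the charges are IAO charges and the bond orders are of Wiberg's kind, in the IAO basis, at B3LYP-D3(BJ)/def2-SVP. How much bonding remains at the saddle point? The two breaking bonds keep a bond order of 0.24 for N2-C5 at the transition state and a bond order of 0.19 for C5-C6. What of the neighbouring bonds at that same point? The calculation reports a bond order of 1.74 for N2-C1 and a bond order of 2.37 for C5-O7, beside a bond order of 1.46 for C6-C9 and a bond order of 1.12 for C9-C1.

Has charge moved on the atoms concerned? For the departing carbon there is a charge of 0.38 e on C5 at the reactant end of the path and a charge of 0.18 e on C5 at the transition state. Its ring partners have a charge of -0.16 e on N2 at the reactant end of the path and a charge of -0.23 e on N2 at the transition state, and then a charge of 0.28 e on C6 at the reactant end of the path and a charge of 0.41 e on C6 at the transition state.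

Does the path fall into parts? Along the path the bonds change in one stage, with a synchronicity of 0.99 at the transition state. How far have the bonds come by the saddle point? N2-C5 has made 81% of its change in bond order at the transition state, and C5-C6 has made 78% of its change in bond order. On average the two breaking bonds stand at 80% of their change in bond order. On its place along the path, the blind forecast that the transition state would be central does not hold: the transition state is late.

The energy is the last thing to establish. Unless something else is named, barriers are counted from the minimum at the reactant end of the path and given in enthalpy, in the gas phase, at ωB97M-V/def2-TZVP//B3LYP-D3(BJ)/def2-SVP. How do the two ends of the path compare? The calculation gives a reaction energy of 34.8 kcal/mol at ωB97M-V/def2-TZVP//B3LYP-D3(BJ)/def2-SVP in the gas phase, in enthalpy, between the minima at the two ends of the path. And the top of the climb? The saddle point stands at a barrier of 47.2 kcal/mol at ωB97M-V/def2-TZVP//B3LYP-D3(BJ)/def2-SVP in the gas phase, in enthalpy, above the minimum at the reactant end of the path. The blind forecast of 33.0 kcal/mol for the barrier in enthalpy above the minimum at the reactant end of the path at ωB97M-V/def2-TZVP//B3LYP-D3(BJ)/def2-SVP in the gas phase lies 14.2 kcal/mol under the calculated value.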